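`CCS[C@H]1C[C@@H:4]2[CH:9]=[N:5][C@@:3]1(C)[N:1]=[N:7]2>>CCS[C@H]1C[CH:4]=[CH:9][N:5]=[C:3]1C.[N:7]#[N:1]`

`C[C@@:3]12CC[C@@H:4]([CH:9]=[N:5]1)[N:7]=[N:1]2>>C[C:3]1=[N:5][CH:9]=[CH:4]CC1.[N:7]#[N:1]`

The two reactions drawn here belong to one class: read from left to right, each is a retro-Diels-Alder loss of dinitrogen from the bridged adduct of an azine and an alkene or allene.

The single change between the two structures stands on one ring carbon: the ethylthio member carries an ethylthio group there, joined through sulfur, and the hydrogen member carries a hydrogen in its place. Each reactant is a bridged bicycle with C3 and C4 as bridgeheads, and C3 also bears a methyl group. Three bridges of two atoms each link the bridgeheads: N1 and N7, doubly bonded to each other; N5 and C9, also doubly bonded; and two saturated carbons. The carbon that holds the change is the saturated one bonded to C3, and a methylene carbon connects it to C4. In both members C3-N1 and N7-C4 break, and no new pair of atoms becomes bonded. The changed group therefore stands next to C3, an atom that loses a bond, and the methylene carbon separates it from C4. In the ring that remains, C3-N5 rises to a double bond, C4-C9 rises to a double bond and C9-N5 drops to a single bond. N1-N7 becomes the triple bond of dinitrogen. The products are dinitrogen and a six-membered ring with N5 as its one nitrogen.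

Both levels use one set of geometries, optimised at B3LYP-D3(BJ)/def2-SVP; every barrier below is an electronic energy in the gas phase; the two barriers have the same kind of zero: the reactant at its lowest located minimum; at 1.0 kcal/mol or less a gap counts as too close to call.

The barriers at B3LYP/def2-SVP are 7.7 kcal/mol for the ethylthio member and 6.8 kcal/mol for the hydrogen member: the two lie 0.9 kcal/mol apart, too close to call.

At B3LYP-D3(BJ)/def2-SVP the barrier is 8.6 kcal/mol for the ethylthio member and 7.1 kcal/mol for the hydrogen member: the two lie 1.5 kcal/mol apart, and the hydrogen member has the lower barrier.

The barriers move by +0.9 kcal/mol for the ethylthio member and by +0.3 kcal/mol for the hydrogen member between B3LYP/def2-SVP and B3LYP-D3(BJ)/def2-SVP; the gap, the hydrogen member's barrier less the ethylthio member's, goes from -0.9 kcal/mol to -1.5 kcal/mol: a move of 0.6 kcal/mol.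

Among 416 counted pairs that 385 reactions of the class form, the sizes of the moves have these medians: 0.3 kcal/mol for a barrier, 0.1 kcal/mol for a gap; for eight of ten gaps the move is 0.3 kcal/mol or less; 70 of the pairs have a gap that is called at B3LYP/def2-SVP: at B3LYP-D3(BJ)/def2-SVP the order is kept in 51 of these, turned round in none and too close to call in 19; this pair is among those counted.

With a further pair of the class in view, what the gap is at B3LYP/def2-SVP serves as the estimate at B3LYP-D3(BJ)/def2-SVP, and eight of ten stay within 0.3 kcal/mol of that; against a gap's 0.1 kcal/mol, a barrier's own median move is 0.3 kcal/mol: twice as much or more; what is counted is what the change of level does to a pair's gap, not the error of either level.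

With 0.6 kcal/mol, the move of this pair's gap lies beyond the allowance of 0.3 kcal/mol; the order of the two is too close to call at B3LYP/def2-SVP and called at B3LYP-D3(BJ)/def2-SVP, with the hydrogen member the lower.

How often such an estimate holds was counted on some computed cases of the class; for further cases it may hold less often.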